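What is the barrier of the step below at two levels of theory, where does it stand among the steps of its class, and what is there to allow for on a next step of that class?

The reaction as drawn is `Fc1ccc(/[CH:2]=[S+:9]/[O-:4])cc1.CS[CH:5]=[CH2:3]>>CS[C@@H:5]1[C@H:2](c2ccc(F)cc2)[S:9][O:4][CH2:3]1`, with a phenyl ring on C2 that bears fluorine para to C2, and a methylthio group on C5. As drawn, from left to right, this step is a 1,3-dipolar cycloaddition of a sulfine (a thiocarbonyl oxide) to an alkene.

The sulfine is the three-atom partner, and its chain runs C2, S9, O4. C2 carries one hydrogen and the aryl ring and is doubly bonded to S9. S9 carries the formal positive charge, and O4, bonded to S9 alone, carries the formal negative charge. The alkene, methyl vinyl sulfide, is the two-atom partner. C5 carries one hydrogen and the sulfur of the methylthio group, and C3 is the methylene end of the double bond. The sulfur of the methylthio group is no reacting atom: it stays attached to C5 and to its methyl group.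

The ends of the chain meet the ends of the alkene: C2 pairs with C5, and O4 pairs with C3. Two bonds form, C2-C5 and O4-C3. C2-S9 drops to a single bond, and C5-C3 drops to a single bond. At the saddle point the reacting atoms form a ring of five atoms, and the shape of the transition state is endo.

The product holds a new uncharged five-membered ring of one oxygen, one sulfur and three carbons. In it C2 bears the aryl ring and C5 the methylthio group, each with one hydrogen and each a stereocentre as drawn, and C3 is a methylene group on O4.

The geometries come from B3LYP-D3(BJ)/def2-SVP; the barriers, electronic energies in the gas phase, count from the separated molecules. 17.2 kcal/mol at M06-2X/def2-TZVP, 17.7 kcal/mol at ωB97M-V/def2-TZVP: this step's barrier moves by +0.5 kcal/mol between the two. In its class, 423 steps computed alike, the same change comes to +0.3 kcal/mol in the median and to between -0.3 kcal/mol and +0.8 kcal/mol in eight of ten: this step lies inside that span. Between M06-2X/def2-TZVP and ωB97M-V/def2-TZVP the class's median move is small, +0.3 kcal/mol: on a next step of this class computed alike it is the allowance that counts: 0.6 kcal/mol around the barrier at M06-2X/def2-TZVP with the median added, as in eight of ten or more of these steps. For this step too the sum came within the allowance: 17.5 kcal/mol, 0.2 kcal/mol from its barrier at ωB97M-V/def2-TZVP.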